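The reactant end of the path holds two molecules. One is the alkyne `COC(=O)C[C:4]#[CH:1]`: a short chain with the ester group at one end and a terminal triple bond at the other, C4 joined to C1, with a methylene between C4 and the ester carbonyl. The other is the borane `C[BH:7]C`: B7 carries two methyl groups and one hydrogen, H7. The product as drawn is `COC(=O)C[C:4](=[CH2:1])[B:7](C)C`. As drawn, from left to right, this step is a hydroboration of an alkyne by a free monomeric borane, boron and hydrogen adding to one side over four centres.

Reading the two sides against each other is the quickest way in for anyone who makes compounds like these. B7 ends up on C4, the alkyne carbon that carries the methylene, and H7 ends up on C1, the terminal carbon, which already has a hydrogen of its own. So C4-B7 forms, C1-H7 forms and B7-H7 breaks: two bonds form and one breaks. C4-C1 is drawn triple on the left and double on the right. B7 keeps both methyl groups, and the ester group is drawn the same on both sides.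

That is the bookkeeping. The drawing leaves open how these changes are spread along the path, how high the climb is and how much energy comes out. What follows is electronic energy at B3LYP-D3(BJ)/def2-SVP in the gas phase wherever nothing else is named, with each barrier counted from the complex of the two partners. Also, bond orders are Wiberg bond orders in the IAO basis and charges are IAO charges.

Take B7 and C4 on the climb, then H7 with its neighbours B7 and C1: 26% into the stretch of the path in which the bonds change, the electronic energy at B3LYP-D3(BJ)/def2-SVP in the gas phase stands at 4.4 kcal/mol above the complex of the two partners; C4-B7 is 2.04 Å long (bond order 0.32), C1-H7 is 2.14 Å long (0.03), B7-H7 is 1.23 Å long (0.88).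

Anyone planning this step wants to know where the top of the climb lies. Where is the transition state? The transition state comes at 42% of the stretch of the path in which the bonds change. What do C4-B7, C1-H7 and B7-H7 look like at that spot? 42% into the stretch of the path in which the bonds change, the electronic energy at B3LYP-D3(BJ)/def2-SVP in the gas phase stands at 5.2 kcal/mol above the complex of the two partners; C4-B7 is 1.81 Å long (bond order 0.51), C1-H7 is 1.87 Å long (0.11), B7-H7 is 1.24 Å long (0.77).

How high is that top for anyone judging the step? The calculation gives a barrier in electronic energy above the complex of the two partners at B3LYP-D3(BJ)/def2-SVP in the gas phase that comes to 5.2 kcal/mol. Beside it stands a barrier in electronic energy above the complex of the two partners at ωB97M-V/def2-TZVP//B3LYP-D3(BJ)/def2-SVP in the gas phase that comes to 5.8 kcal/mol.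

How far have the bond changes come at that top? Judged by how far the bond changes have come at the transition state, 26% on average (under 40% early, over 60% late), the transition state is early; the per cent of the stretch says where it lies on the way, which is another measure. Of the two new bonds, which has come further at the transition state, C4-B7 or C1-H7? C4-B7 is further along than C1-H7 at the transition state. And how does C4-B7 compare with B7-H7, the bond being given up? At the transition state, C4-B7 is further along than B7-H7.

Do the bonds change together or one after the other? Along the path C1-H7 lags behind C4-B7. Along the path the bonds change in one stage. At what point does each of C4-B7, C1-H7 and B7-H7 reach the middle of its change? C4-B7 reaches half of its change at 45% of the stretch of the path in which the bonds change; C1-H7 reaches half of its change at 60% of that stretch; B7-H7 reaches half of its change at 58% of that stretch.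

Turn again to H7, with C1 and B7, and to C4: 99% into the stretch of the path in which the bonds change, the electronic energy at B3LYP-D3(BJ)/def2-SVP in the gas phase stands at 30.8 kcal/mol below the complex of the two partners; C4-B7 is 1.55 Å long (bond order 0.93), C1-H7 is 1.11 Å long (0.92), B7-H7 is 2.18 Å long (0.03). The point at 99% of that stretch is not the path's end: its energy stands 17.0 kcal/mol above the minimum at the product end of the path. For the step as a whole, the calculation gives a reaction energy in electronic energy between the minima at the two ends of the path at B3LYP-D3(BJ)/def2-SVP in the gas phase that comes to -47.8 kcal/mol.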